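The bonds to be made and broken are read by their atom labels from the reaction as drawn, `C/[C:7](C1OCCO1)=[S+:8]\[O-:2].C[C:6]#[CH:3]>>C[C@:7]1(C2OCCO2)[S:8][O:2][CH:3]=[C:6]1C`. As drawn, from left to right, this step is a 1,3-dipolar cycloaddition of a sulfine (a thiocarbonyl oxide) to an alkyne. This sulfine has two forms, and this step starts from the one with the larger group on carbon across from the oxygen; its barrier and reaction energy count from that form alone. The sulfine `C/[C:7](=[S+:8]\[O-:2])C1OCCO1` carries two groups on C7: a methyl group and a dioxolane ring attached through the carbon between its two oxygen atoms. C7 is doubly bonded to S8, which bears a positive formal charge, and S8 is bonded to O2, which bears a negative formal charge. The alkyne `[CH:3]#[C:6]C` is propyne, with a hydrogen on C3 and a methyl group on C6. Two bonds form: C7-C6 joins the sulfine carbon to the methyl-bearing alkyne carbon, and O2-C3 joins the oxygen to the terminal alkyne carbon. C7-S8 drops to a single bond, and the triple bond C6-C3 becomes a double bond. In the product `C[C:6]1=[CH:3][O:2][S:8][C@:7]1(C)C1OCCO1`, S8 and O2 carry zero formal charge. C7, S8, O2, C3 and C6 make up a five-membered ring, and C7 is a stereocentre bearing the methyl group and the dioxolane ring. One level serves throughout, B3LYP-D3(BJ)/def2-SVP, and the energies are electronic; the structures are the gas-phase ones throughout, and a solvent model is laid on them in single-point calculations; the zero of every barrier is the separated molecules. For this step a barrier of 16.6 kcal/mol in the gas phase stands beside one of 19.5 kcal/mol in a conductor-like polarizable continuum model of acetonitrile: the change of medium shifts the barrier by +2.9 kcal/mol. Across the 695 steps counted in this class, the barrier shifts by a median of +3.1 kcal/mol, in eight of ten steps by +1.5 kcal/mol to +4.2 kcal/mol; this step is one of the counted; it lies within that span. When a further step of the class is taken up, the barrier in the gas phase plus 3.1 kcal/mol serves as the estimate of the one in the conductor-like model of acetonitrile, in most cases within 1.6 kcal/mol, the farthest that the span runs from its median; the margin is on the shift alone, not on how true the continuum model is; at 1.6 kcal/mol the margin is over half of the median's 3.1 kcal/mol: the rule says which way the barrier shifts rather than how far. For the step at hand, 16.6 kcal/mol plus 3.1 kcal/mol gives 19.7 kcal/mol, while the conductor-like model of acetonitrile gives 19.5 kcal/mol, so that 0.2 kcal/mol lies between the two, inside the margin; the barrier in the gas phase, left as it is, lies 2.9 kcal/mol from the value computed in the conductor-like model of acetonitrile.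

How often such an estimate holds was counted on some computed cases of the class; for further cases it may hold less often.

The def2-SVP basis is too small for the bonds of oxidised sulfur. This step's gas-phase barrier is better taken from ωB97M-V/def2-TZVP, which on the same geometries gives 27.3 kcal/mol.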